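In `C[C:5](=[O:8])[CH:9]=[C:6]=[O:10].CCOC(=O)[C:4]#[CH:7]>>CCOC(=O)[c:4]1[c:6](=[O:10])[cH:9][c:5](C)[o:8][cH:7]1`, a methyl group sits on the carbonyl carbon C5 of the oxoketene and an ethyl ester group on the alkyne carbon C4, while C9 and C7 each bear one hydrogen. As drawn, from left to right, this step is a [4+2] cycloaddition of an alpha-oxoketene with an alkyne to a 4H-pyran-4-one. The four-atom component is the chain O8, C5, C9, C6 of `C[C:5](=[O:8])[CH:9]=[C:6]=[O:10]`. O8 is the ketone oxygen, double-bonded to C5; C9 is the carbon between C5 and C6; and C6 is the ketene carbon, drawn with double bonds to both C9 and O10. The two-atom component is the triple bond C7-C4 of `[CH:7]#[C:4]C(=O)OCC`. C7 is the terminal alkyne carbon, with a hydrogen as its one substituent, and C4 is the internal alkyne carbon, joined directly to the carbonyl carbon of the ester group. Two bonds form: O8-C7 joins the ketone oxygen to the terminal alkyne carbon, and C6-C4 joins the ketene carbon to the ester-bearing alkyne carbon. Within the chain, O8-C5 drops to a single bond, C5-C9 rises to a double bond, and C9-C6 drops to a single bond. The alkyne bond C7-C4 drops to a double bond. The product `CCOC(=O)[c:4]1[cH:7][o:8][c:5](C)[cH:9][c:6]1=[O:10]` holds a new six-membered ring of O8, C5, C9, C6, C4 and C7. O8 is now the ring oxygen between C5 and C7, and C6 is a ring carbonyl carbon that holds O10 and stands between C9 and the ester-bearing C4. Barriers from the separated molecules, in electronic energy, in the gas phase, on geometries optimised at B3LYP-D3(BJ)/def2-SVP. At B3LYP-D3(BJ)/def2-SVP this step's barrier is 12.6 kcal/mol, at B3LYP-D3(BJ)/def2-TZVP 16.4 kcal/mol: a move by +3.8 kcal/mol. The class's own record, 127 steps computed alike: a median move of +3.4 kcal/mol, eight of ten from +2.9 kcal/mol to +4.1 kcal/mol: this step lies inside that span. A next step of this class computed alike: its barrier at B3LYP-D3(BJ)/def2-SVP plus the class's median, give or take 0.7 kcal/mol, is what to expect at B3LYP-D3(BJ)/def2-TZVP: it held in eight of ten or more of these steps. On this step itself 12.6 kcal/mol with the median added gives 16.0 kcal/mol, 0.4 kcal/mol from the 16.4 kcal/mol at B3LYP-D3(BJ)/def2-TZVP: within that allowance; with nothing added the two barriers lie 3.8 kcal/mol apart; this step is one of the 127 steps counted.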